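Start with the groups that hang on the labelled atoms in this reaction: `CO[C@@H:2]1[C:7](=O)[CH:3]=[C:5]1C(F)F>>CO/[CH:2]=[C:5](/C(F)F)[CH:3]=[C:7]=O`. What does C2 carry? A methoxy group and one hydrogen, and its neighbours in the ring are C7 and C5. C7 is a carbonyl carbon, and its oxygen is the one atom it bears outside the ring. What sits on C5? A difluoromethyl group, which places two fluorine atoms one carbon away from the ring. C3 carries one hydrogen and shares the ring's carbon-carbon double bond with C5. So the carbon with the methoxy group stands directly beside the carbonyl carbon on one side and beside the carbon with the difluoromethyl group on the other.

Now compare the two ends. The reactant `CO[C@@H]1C(=O)C=C1C(F)F` holds a four-membered ring, made entirely of carbon. The product `CO/C=C(\C=C=O)C(F)F` holds no ring at all.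

The step drawn here, read from left to right, is an electrocyclic ring opening of a cyclobutenone to a vinylketene.

Which bond breaks? C7-C2, the bond between the carbonyl carbon and the carbon with the methoxy group. It is the one bond of the drawing that breaks, and no bond forms between atoms that were apart. What becomes of the other ring bonds? C7-C3 rises to a double bond, so C7 is now doubly bonded to both C3 and its oxygen. C5-C2 rises to a double bond. C3-C5 drops to a single bond. The substituents stay where they were: the methoxy group on C2, the difluoromethyl group on C5, and one hydrogen each on C2 and C3.

How does the product read, then? Walk along the open chain from the methoxy group. You meet C2, a double bond to C5, which bears the difluoromethyl group, a single bond to C3, a double bond to C7, and a double bond to the oxygen. The four ring atoms of the reactant are all still there, now in a row, with C2 and C7 at its two ends.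

How far a bond has come means the share that it has made of its change in Wiberg bond order between the path's two ends; energies are electronic, at B3LYP-D3(BJ)/def2-SVP, in the gas phase, counted from the minimum at the reactant end of the path.

33.4 kcal/mol up to the saddle point, -13.0 kcal/mol from end to end of the path.

The saddle point in numbers: C7-C2 2.12 Å (bond order 0.40).

At the saddle point the breaking bond has come 59% of its way; its class, 709 steps computed alike, has a median of 59%, with eight of ten from 56% to 63%: this step lies inside that span.

Halved at the median of their reaction energies, -1.0 kcal/mol, these steps show a median of 58% at the saddle points of the half with the lower reaction energies and of 60% in the other half: in this class the bonds have come less far at the saddle points of the steps with the lower reaction energies; this step is of the half with the lower reaction energies.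

Beside two other classes computed alike, from the most downhill on, each with its median reaction energy and the median of how far the bonds have come at its saddle points: an allylboration of an aldehyde, 88 steps: -35.9 kcal/mol, 38%; a four-electron ring opening of a 2H-oxete, 237 steps: -27.4 kcal/mol, 49%; this step's class, 709 steps: -1.0 kcal/mol, 59%.

On a next step of this step's class allow for 4 points to either side of the class's median: eight of ten or more of its steps lie within that; less far the lower that next step's reaction energy.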